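`[CH2:8]=[N+:4]=[N-:9].c1ccc([C:7]#[CH:3])nc1`

Five atoms make up the ring in which the bonds change: C8, N4 and N9 from one molecule, C3 and C7 from the other. Take nothing about it on trust, and begin with what the drawing itself commits to. The step as drawn is `[CH2:8]=[N+:4]=[N-:9].c1ccc([C:7]#[CH:3])nc1>>c1ccc([C:7]2=[CH:3][N:9]=[N:4][CH2:8]2)nc1`. As drawn, from left to right, this step is a 1,3-dipolar cycloaddition of a diazo compound to an alkyne.

On the left, C8 is a methylene end, bonded to N4, and N4 is bonded to N9. N4 carries the positive formal charge, N9 the negative one. In the other molecule C7 carries the pyridine ring, C3 carries a hydrogen, and the two are joined by a triple bond. On the right the five atoms are closed into one ring with no formal charges: C7 joined to C8, C8 to N4, N4 to N9, N9 to C3, and C3 to C7. Two bonds form, C8-C7 and N9-C3. C8-N4 drops to a single bond. C7-C3 is drawn triple on the left and double on the right. The pyridine ring stays as drawn on both sides.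

Numbers are a matter for the calculation, and two conventions come with them. Bond orders are Wiberg bond orders in the IAO basis and charges are IAO charges. Unless the sentence names something else, read every energy as electronic energy at B3LYP-D3(BJ)/def2-SVP in the gas phase and every barrier as measured from the complex of the two partners.

Turn now to the two pairs of atoms that must end up bonded, C8 with C7 and N9 with C3. How many ångström separate each pair on the climb, and at what energy? The point at 25% of the stretch of the path in which the bonds change has an electronic energy at B3LYP-D3(BJ)/def2-SVP in the gas phase of 15.7 kcal/mol above the complex of the two partners, with 2.30 Å for C8-C7 (bond order 0.23), 2.47 Å for N9-C3 (0.18).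

Where does the transition state lie? The transition state lies at 31% of the stretch of the path in which the bonds change. Does that per cent say how far the bonds themselves have come? Judged by how far the bond changes have come at the transition state, 24% on average (under 40% early, over 60% late), the transition state is early; the per cent of the stretch says where it lies on the way, which is another measure. Along the path the bonds change in one stage.

How high is the saddle point, at the level of the geometry and at a second level? The calculation gives a barrier of 16.0 kcal/mol above the complex of the two partners, in electronic energy at B3LYP-D3(BJ)/def2-SVP in the gas phase. Beside it stands a barrier of 17.2 kcal/mol above the complex of the two partners, in electronic energy at ωB97M-V/def2-TZVP//B3LYP-D3(BJ)/def2-SVP in the gas phase.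

What lengths and bond orders do C8-C7 and N9-C3 reach where the stretch ends? The point at 100% of the stretch of the path in which the bonds change has an electronic energy at B3LYP-D3(BJ)/def2-SVP in the gas phase of 42.3 kcal/mol below the complex of the two partners, with 1.51 Å for C8-C7 (bond order 1.00), 1.54 Å for N9-C3 (1.04). From the point at 100% of that stretch the energy has 9.6 kcal/mol yet to fall to the minimum at the product end of the path. The step comes out at a reaction energy of -51.9 kcal/mol between the minima at the two ends of the path, in electronic energy at B3LYP-D3(BJ)/def2-SVP in the gas phase.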